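Look at the two ends of the chain in `C/[N:5]=[CH:2]/[CH-:9][N+:6]#[C:1]c1ccccc1>>C[n:5]1[cH:2][cH:9][n:6][c:1]1-c1ccccc1`: C1 carries a phenyl group, and N5 carries a methyl group. As drawn, from left to right, this step is a ring closure of a C-imidoyl nitrile ylide to an imidazole.

What do you have on the left? You have an open chain that runs N5, C2, C9, N6, C1. N5 is double-bonded to C2, and C2 bears one hydrogen. C9 bears one hydrogen as well, along with a formal negative charge. Its neighbour N6 has a formal positive charge and a triple bond to C1.

And what do you have on the right? The imidazole, a five-membered ring with no formal charges.

Which bond is new? C1-N5 forms, joining the two ends of the chain and closing the ring. Which bond is gone? None: no atom leaves its partner. In the drawing, C2-N5 drops to a single bond and C9-C2 rises to a double bond, while C1-N6, triple on the left, is double on the right. In the product, N5 has three partners: the methyl carbon, C2 and C1. C1 also has three: the phenyl carbon, N5 and N6.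

All energies are electronic energies in the gas phase; both levels are run on one set of geometries, from B3LYP-D3(BJ)/def2-SVP; a reaction energy is the difference between the reactant and the product, each at its lowest located minimum. At B3LYP-D3(BJ)/def2-SVP this step's reaction energy is -58.1 kcal/mol; at ωB97M-V/def2-TZVP it is -66.0 kcal/mol; that is a shift of -7.9 kcal/mol. For this class (77 counted steps), the shift has a median of -7.2 kcal/mol, eight of ten from -8.3 kcal/mol to -6.1 kcal/mol; among those counted, this step lies inside that span. Given a further step of the class, the reaction energy at ωB97M-V/def2-TZVP is estimated as the one at B3LYP-D3(BJ)/def2-SVP less 7.2 kcal/mol, usually to within 1.1 kcal/mol, as far as that span reaches from the median; the margin is on the shift between the two levels alone, not on how accurate either level is. Applied to this step, the rule turns -58.1 kcal/mol into -65.3 kcal/mol (less 7.2 kcal/mol); the calculation at ωB97M-V/def2-TZVP has -66.0 kcal/mol; the two values lie 0.7 kcal/mol apart, inside the margin; if the 7.2 kcal/mol is left out, the gap comes to 7.9 kcal/mol.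

How often such an estimate holds was counted on some computed cases of the class; for further cases it may hold less often.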